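`[CH:3]#[N+:4][NH-:9].CC(C)/[CH:1]=[CH:7]/C`

Two new bonds have to be made here, C3-C1 and N9-C7, and nothing has to be broken outright. The three-atom partner `[CH:3]#[N+:4][NH-:9]` carries the reacting carbon C3 at one end and the reacting nitrogen N9 at the other, with N4 between them. The alkene `CC(C)/[CH:1]=[CH:7]/C` offers C1, which bears the isopropyl group, and C7, which bears the methyl group. C3 is joined to C1 and N9 to C7, so a ring closes, and the product `CC(C)[C@@H:1]1[CH:3]=[N:4][NH:9][C@H:7]1C` is a five-membered ring as drawn. Along the way C3-N4 drops to a double bond and C1-C7 drops to a single bond. At the saddle point the reacting atoms form a ring of five atoms.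

For someone planning a synthesis the practical question is how high the hill is. A second question comes with it: how does that number depend on the level chosen to evaluate it? The saddle point and the minima on both sides were optimised once, and every other level is a single point on those geometries. As for conventions, the level is B3LYP-D3(BJ)/def2-SVP in the gas phase and the energies are given in electronic energy, unless something else is named; a barrier is counted from the separated molecules.

The shifts come before the barriers themselves, one level at a time. With the geometries kept, going from B3LYP-D3(BJ)/def2-SVP to PBE0-D3(BJ)/def2-SVP//B3LYP-D3(BJ)/def2-SVP, in electronic energy in the gas phase, moves the barrier, counted from the separated molecules, by 0.2 kcal/mol, which counts as about the same. For the next level, going from B3LYP-D3(BJ)/def2-SVP to M06-2X/6-311+G(d,p)//B3LYP-D3(BJ)/def2-SVP, in electronic energy in the gas phase, raises the barrier, counted from the separated molecules, by 2.5 kcal/mol. Then, going from B3LYP-D3(BJ)/def2-SVP to ωB97X-D/def2-SVP//B3LYP-D3(BJ)/def2-SVP, in electronic energy in the gas phase, raises the barrier, counted from the separated molecules, by 2.8 kcal/mol. With the other basis set on that name, going from B3LYP-D3(BJ)/def2-SVP to ωB97X-D/def2-TZVP//B3LYP-D3(BJ)/def2-SVP, in electronic energy in the gas phase, raises the barrier, counted from the separated molecules, by 5.3 kcal/mol.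

What do the barriers look like side by side? The starting value for the ring closure is a barrier in electronic energy above the separated molecules at B3LYP-D3(BJ)/def2-SVP in the gas phase that comes to 6.2 kcal/mol. The single point that comes next has a barrier in electronic energy above the separated molecules at PBE0-D3(BJ)/def2-SVP//B3LYP-D3(BJ)/def2-SVP in the gas phase that comes to 6.0 kcal/mol. The third entry is a barrier in electronic energy above the separated molecules at M06-2X/6-311+G(d,p)//B3LYP-D3(BJ)/def2-SVP in the gas phase that comes to 8.7 kcal/mol. The fourth is a barrier in electronic energy above the separated molecules at ωB97X-D/def2-SVP//B3LYP-D3(BJ)/def2-SVP in the gas phase that comes to 9.0 kcal/mol. The series of barriers closes with a barrier in electronic energy above the separated molecules at ωB97X-D/def2-TZVP//B3LYP-D3(BJ)/def2-SVP in the gas phase that comes to 11.5 kcal/mol.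

How much energy does forming the ring set free? The calculation finds a reaction energy of -62.8 kcal/mol in electronic energy between the separate, relaxed molecules of the two sides at B3LYP-D3(BJ)/def2-SVP in the gas phase. In the same order of levels there is a reaction energy of -71.9 kcal/mol in electronic energy between the separate, relaxed molecules of the two sides at PBE0-D3(BJ)/def2-SVP//B3LYP-D3(BJ)/def2-SVP in the gas phase. Next stands a reaction energy of -68.6 kcal/mol in electronic energy between the separate, relaxed molecules of the two sides at M06-2X/6-311+G(d,p)//B3LYP-D3(BJ)/def2-SVP in the gas phase. After it comes a reaction energy of -71.9 kcal/mol in electronic energy between the separate, relaxed molecules of the two sides at ωB97X-D/def2-SVP//B3LYP-D3(BJ)/def2-SVP in the gas phase. The final entry is a reaction energy of -65.7 kcal/mol in electronic energy between the separate, relaxed molecules of the two sides at ωB97X-D/def2-TZVP//B3LYP-D3(BJ)/def2-SVP in the gas phase.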